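Notes to self on the cycloaddition of `[CH2:8]=[C:5](C)[C:7](=[CH2:2])F` with `[O:1]=[CH:6]C(F)(F)F`, forecast first, calculation after.

On seeing the structures, the forecaster thought of a cycloaddition between a four-carbon unit and a carbon-oxygen double bond. As drawn, C8-C6 forms and C2-O1 forms, and the product `C[C:5]1=[C:7](F)[CH2:2][O:1][C@H:6](C(F)(F)F)[CH2:8]1` holds a six-membered ring with one oxygen in it. The methyl group stands on C5, the fluorine on C7, and the trifluoromethyl group on C6.

The forecaster reasoned that the methyl group and the fluorine lone pairs should make the four-carbon unit the giver of electrons. It reasoned that the trifluoromethyl group should make the aldehyde a strong taker of them. The forecaster judged that C6 should be the site hungriest for electrons, and that C8 should be the end of the carbon chain readiest to attack. From this it expected the carbon-carbon contact to be tight at the saddle point, and it expected the carbon-oxygen contact to stay long. The forecaster argued that the fluorine on C7 should pull density away from C2, so that bonding at that end should develop slowly, but that premise is probably mistaken, since the fluorine pulls from C7 and gives π density to C2. For the barrier, the forecaster thought of gas-phase values for activated aldehydes with simple partners of this kind and guessed a middling height. Because both new bonds should be only partly made and the oxygen side of the ring should still be open, the forecaster concluded that the saddle point would be early.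

Now the calculation, starting with names: partner A is `[CH2:8]=[C:5](C)[C:7](=[CH2:2])F`, which bears C2, C5, C7 and C8, and partner B is `[O:1]=[CH:6]C(F)(F)F`, which bears O1 and C6. The reacting atoms form a ring of six atoms at the transition state, and the approach is endo. The saddle point is characterised by a single imaginary frequency of 504i cm-1, and along the path the bonds change in one stage.

Geometry comes next. The optimised saddle point has C8-C6 measuring 1.95 Å at the transition state. The forecast of 2.05 Å for C8-C6 came out 0.10 Å too long, which counts as a hit. For reference, the same contact ends as C8-C6 measuring 1.53 Å at the product end of the path. At the other end of the ring, the structure shows C2-O1 measuring 2.20 Å at the transition state. On this carbon-oxygen distance, the forecast of 2.50 Å for C2-O1 came out 0.30 Å too long. The finished bond is C2-O1 measuring 1.41 Å at the product end of the path.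

Now the electrons. A convention to remember: charges are IAO charges and bond orders are Wiberg bond orders in the IAO basis, at B3LYP-D3(BJ)/def2-SVP. In these terms, the bond order of C2-O1 at the transition state, 0.27, is smaller than that of C8-C6, 0.51. Within partner A the calculation finds C8-C5 with a bond order of 1.36 at the transition state, C5-C7 with a bond order of 1.30 and C7-C2 with a bond order of 1.52. The carbonyl bond appears as C6-O1 with a bond order of 1.46. As for the flow of charge between the two molecules, partner A has given up 0.30 e of charge at the transition state. The frontier orbitals are worth noting beside that: the gap from the HOMO of partner A to the LUMO of partner B at B3LYP-D3(BJ)/def2-SVP, 4.4 eV, is smaller than the gap from the HOMO of partner B to the LUMO of partner A at B3LYP-D3(BJ)/def2-SVP, 7.3 eV.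

How far along is the whole thing? Counting bond by bond, C8-C6 has made 50% of its change in bond order at the transition state, and C2-O1 has made 27% of its change in bond order. Over both contacts, the two forming bonds have made 39% of their change in bond order on average. Regarding the place of the saddle point on the path: the blind forecast that the transition state would be early holds: the saddle point is early.

Last, the energies. The convention for everything below: barriers are counted from the separated molecules; unless something else is named they are given in electronic energy, in the gas phase, at ωB97M-V/def2-TZVP//B3LYP-D3(BJ)/def2-SVP. A decomposition is available at the level of the geometry: the 23.1 kcal/mol of electronic energy to distort partner A, the 16.3 kcal/mol of electronic energy to distort partner B and the electronic interaction energy of -28.1 kcal/mol between them add up to the barrier of 11.3 kcal/mol in electronic energy above the separated molecules at B3LYP-D3(BJ)/def2-SVP in the gas phase. The medium is worth one line, and going from the gas phase to the SMD (solvation model based on density) continuum model of acetonitrile at B3LYP-D3(BJ)/def2-SVP, in electronic energy, lowers the barrier, counted from the separated molecules, by 1.5 kcal/mol. The overall change is given as a reaction energy in electronic energy between the separate, relaxed molecules of the two sides at ωB97M-V/def2-TZVP//B3LYP-D3(BJ)/def2-SVP in the gas phase that comes to -34.9 kcal/mol. The number I want to keep in my head for this pair of molecules is a barrier of 18.0 kcal/mol in electronic energy above the separated molecules at ωB97M-V/def2-TZVP//B3LYP-D3(BJ)/def2-SVP in the gas phase. The blind forecast of 18.0 kcal/mol for the barrier in electronic energy above the separated molecules at ωB97M-V/def2-TZVP//B3LYP-D3(BJ)/def2-SVP in the gas phase came out exactly right, which counts as a hit.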